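As drawn, the reacting atoms of `COC(=O)[C:3]1=[C:8](c2cccc(Cl)c2)[CH2:9][C:2](=O)[O:7][CH2:1]1` carry two substituents: a methyl ester group on C3 and a chlorophenyl group on C8, with the chlorine meta to the point of attachment on the aryl ring. C3 and C8 are the two alkene carbons of the ring, and neither bears a hydrogen. The remaining ring atoms carry no carbon substituents. C1 and C9 are methylene carbons with two hydrogens each, C2 is a carbonyl carbon, and O7 is the ring oxygen. Going round the ring, the atoms run C3, C8, C9, C2, O7, C1 and back to C3: C9 stands between C8 and the carbonyl carbon C2, and C1 stands between C3 and O7. The molecule is a cyclic ester whose six-membered ring holds five carbons and one oxygen.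

The reaction opens this ring at two places: C9-C2 breaks and C1-O7 breaks. In the same step C9-C8 rises to a double bond, C3-C1 rises to a double bond and O7-C2 rises to a double bond, while C8-C3 drops to a single bond. C2 leaves with O7 and its carbonyl oxygen as carbon dioxide, `O=C=O`. The four carbons C1, C3, C8 and C9 remain as the chain of the diene `[CH2:1]=[C:3]([C:8](=[CH2:9])c1cccc(Cl)c1)C(=O)OC`, with C1 and C9 as its two methylene ends. The methyl ester group stays on C3 and the chlorophenyl group stays on C8, which places both on the inner carbons of the diene, on neighbouring atoms. No hydrogen moves, and no bond of the ester group or of the aryl ring changes as drawn.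

As drawn, this reaction is a retro-hetero-Diels-Alder loss of carbon dioxide from a 3,6-dihydro-2-pyranone to a diene; a card of that class is counted over 38 such reactions that we have computed ourselves, each with a path that joins its two ends; all of them start from a 3,6-dihydro-2-pyranone with groups at positions 4 and 5, and have an aryl or hetaryl group as their varied group. A barrier counts from the minimum at the reactant end of the path; all energies are electronic, at ωB97M-V/def2-TZVP//B3LYP-D3(BJ)/def2-SVP in the gas phase. The card's barriers have a median of 44.5 kcal/mol; eight of ten lie between 43.0 kcal/mol and 48.5 kcal/mol. Tried on its own members, each left out in turn, the median of the others misses the calculated barrier by 1.7 kcal/mol on the mean; 71% of these estimates lie within two kcal/mol. Left out in its turn, this reaction is given 44.5 kcal/mol. Calculated, the barrier is 44.8 kcal/mol. Against the card's middle eight tenths this barrier lies inside the span. The estimate missed by 0.3 kcal/mol, too low; that is smaller than the card's mean error of 1.7 kcal/mol. At the saddle point, C9-C2: between 1.70 Å and 1.78 Å in eight of ten of the card's reactions, 1.75 Å by the card's estimate, 1.76 Å in the calculation; C1-O7: between 2.17 Å and 2.25 Å in eight of ten of the card's reactions, 2.22 Å by the card's estimate, 2.21 Å in the calculation. Judged by how far the bond changes have come, the transition state is central.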